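`FC(F)(F)[C:2]#[N+:5][S-:4].C/[CH:7]=[N:3]/C`

C2-N3 and S4-C7 are the two bonds to make in `FC(F)(F)[C:2]#[N+:5][S-:4].C/[CH:7]=[N:3]/C>>C[C@H:7]1[S:4][N:5]=[C:2](C(F)(F)F)[N:3]1C`, and no pair of atoms comes apart. The step drawn here, read from left to right, is a 1,3-dipolar cycloaddition of a nitrile sulfide to an imine. On the left, the nitrile sulfide `FC(F)(F)[C:2]#[N+:5][S-:4]` is a chain of C2, N5 and S4. C2 bears the trifluoromethyl group and is triple-bonded to N5. N5 holds the formal plus charge, and S4, the terminal atom, holds the formal minus charge. Its partner, the imine `C/[CH:7]=[N:3]/C`, has a double bond between N3 and C7. C7 bears a methyl group and one hydrogen, and N3 bears a methyl group. On the right, the product `C[C@H:7]1[S:4][N:5]=[C:2](C(F)(F)F)[N:3]1C` is one neutral molecule built on a five-membered ring. The ring runs from C7 to S4, on to N5, then C2, then N3, and closes back to C7. C2-N5 drops to a double bond, and N3-C7 drops to a single bond. The formal charges on N5 and S4 are gone. N3 now has three single bonds: to C2, to C7 and to its methyl group. C7 is now a stereocentre, drawn as one configuration, with S4, N3, a methyl group and a hydrogen around it. The two levels differ in how the energy is computed, not in the structures: the geometries are those of B3LYP-D3(BJ)/def2-SVP; by reaction energy is meant the difference between the separate, relaxed molecules of the two sides; the comparison is of electronic energies in the gas phase. From B3LYP-D3(BJ)/def2-SVP to ωB97M-V/def2-TZVP this step's reaction energy goes from -49.8 kcal/mol to -56.3 kcal/mol, a shift of -6.5 kcal/mol. Over 71 counted steps of this class, the median shift is -5.4 kcal/mol, with eight of ten between -6.6 kcal/mol and -4.4 kcal/mol; among those counted, this step lies inside that span. With a further step of this class in hand, take 5.4 kcal/mol off its reaction energy at B3LYP-D3(BJ)/def2-SVP to estimate the one at ωB97M-V/def2-TZVP, give or take 1.2 kcal/mol, as far as that span reaches from the median; such a margin covers the move from one level to the other and says nothing of the error left at the second. Applied to this step, the rule turns -49.8 kcal/mol into -55.2 kcal/mol (less 5.4 kcal/mol), where ωB97M-V/def2-TZVP gives -56.3 kcal/mol, a gap of 1.1 kcal/mol, inside the margin; taken over unchanged, the value at B3LYP-D3(BJ)/def2-SVP would lie 6.5 kcal/mol from the one at ωB97M-V/def2-TZVP.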